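`[CH2:5]=[N+:6]=[N-:3].C[C:7](CO)=[CH2:1]>>C[C@:7]1(CO)[N:3]=[N:6][CH2:5][CH2:1]1`

`[CH2:5]=[N+:6]=[N-:3].C[C:7]([N+](=O)[O-])=[CH2:1]>>C[C@@:7]1([N+](=O)[O-])[N:3]=[N:6][CH2:5][CH2:1]1`

The pair shown is made of two reactions of a single class: from left to right as drawn, a 1,3-dipolar cycloaddition of a diazo compound to an alkene each time.

One change separates the two structures: C7 carries a hydroxymethyl group in the hydroxymethyl member and a nitro group in the nitro member. Left-hand side, both members: two molecules. One is the diazo compound, with the carbon C5 double-bonded to the central N6, whose other neighbour is the terminal N3; formal charges are plus on N6 and minus on N3. The other is an alkene, its double bond between the methylene end C1 and C7, with a methyl group also on C7. Right-hand side, both members: one molecule, with a ring of five atoms, C7, N3, N6, C5 and C1. Two bonds form, C5-C1 and N3-C7. C5-N6 and C1-C7 each drop to a single bond, and the formal charges on N6 and N3 are gone. The changed group sits directly on C7 on both sides: an alkene carbon on the left, on the right a ring carbon bonded to N3.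

Two reaction energies within 1.0 kcal/mol of each other are too close to call; otherwise the more negative one is named as the lower; one definition serves both members: right-hand side less left-hand side, taken between the separate, relaxed molecules of the two sides; the reaction energies compared are electronic ones, from the single level B3LYP-D3(BJ)/def2-SVP; the structures of reactants and products were optimised once, in the gas phase, and both media use them.

Taken in the gas phase, the reaction energy is -37.0 kcal/mol in the hydroxymethyl member's case and -33.6 kcal/mol in the nitro member's; the hydroxymethyl member's reaction energy is the lower of the two, by 3.4 kcal/mol.

The hydroxymethyl member has a reaction energy of -37.2 kcal/mol in a conductor-like polarizable continuum model of acetonitrile, the nitro member one of -34.1 kcal/mol; the two differ by 3.1 kcal/mol, with the hydroxymethyl member the lower.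

On paper, the nitro member's reaction forwards and the hydroxymethyl member's backwards add up to an exchange, whose energy is the nitro member's reaction energy less the hydroxymethyl member's.

On going from the gas phase to the conductor-like model of acetonitrile the reaction energy of the hydroxymethyl member shifts by -0.2 kcal/mol, the one of the nitro member by -0.5 kcal/mol; the difference reads +3.4 kcal/mol in the gas phase and +3.1 kcal/mol in the conductor-like model of acetonitrile and so changes by 0.3 kcal/mol.

Within the class (132 counted pairs from 150 reactions), 0.6 kcal/mol is the median size of a difference's change, 1.6 kcal/mol that of a reaction energy's shift; in eight pairs out of ten the change is 1.3 kcal/mol or less; 92 pairs can be ranked in the gas phase, and in the conductor-like model of acetonitrile the ranking is unchanged in 84, reversed in none and lost, as too close, in 8; this pair was itself counted.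

If a further pair from the class is to be judged, the difference in the gas phase is kept as the estimate in the conductor-like model of acetonitrile, with 1.3 kcal/mol either way covering eight cases out of ten; in 84 of the 92 ranked pairs the lower member stays the same; one reaction energy alone shifts by 1.6 kcal/mol in the median, at least double the 0.6 kcal/mol of a difference; the accuracy of the continuum model is not what these counts test.

In this pair the difference changes by 0.3 kcal/mol, within the rule's 1.3 kcal/mol; and the hydroxymethyl member keeps the lower reaction energy from the gas phase to the conductor-like model of acetonitrile.

How often such an estimate holds was counted on some computed cases of the class; for further cases it may hold less often.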